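`C[N:9]([CH2:3][CH:6]=[CH2:1])[C:8](C1CCC1)=[CH2:7]`

Six atoms carry the whole change: N9, C3, C6, C1, C7 and C8. In the reactant `C[N:9]([CH2:3][CH:6]=[CH2:1])[C:8](C1CCC1)=[CH2:7]` they lie in a chain. N9 holds the allyl arm through C3, which continues to C6 and the terminal methylene C1. On its other side N9 is bonded to C8, and C8 bears the cyclobutyl group and the methylene C7.

Which bonds must change to reach `C/[N:9]=[C:8](/C1CCC1)[CH2:7][CH2:1][CH:6]=[CH2:3]`? The two chain ends join, so C7-C1 forms. At the other side N9-C3 breaks. C8-N9 rises to a double bond and C3-C6 rises to a double bond. C7-C8 drops to a single bond and C6-C1 drops to a single bond. The methyl group on N9 and the cyclobutyl group on C8 keep their places.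

What shape do the reacting atoms take at the saddle point? There they form a ring of six atoms, in a chair.

How is the energy of this passage to be counted? Throughout, the level is B3LYP-D3(BJ)/def2-SVP in the gas phase and the energies are given in electronic energy, unless something else is named; a barrier is counted from the reactant at its lowest located minimum. The saddle point and the minima on both sides were optimised there, and every other level named below is a single point on those structures.

What does the dispersion term contribute? In the calculation, at B3LYP-D3(BJ)/def2-SVP, in electronic energy, the D3(BJ) dispersion term lowers the barrier, counted from the reactant at its lowest located minimum, by 2.0 kcal/mol.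

What does a change of level do to the barrier, beginning with the same hybrid in the other basis set? With the dispersion term kept, going from B3LYP-D3(BJ)/def2-SVP to B3LYP-D3(BJ)/6-31G(d)//B3LYP-D3(BJ)/def2-SVP, in electronic energy in the gas phase, lowers the barrier, counted from the reactant at its lowest located minimum, by 3.2 kcal/mol. With that term left out as well, going from B3LYP-D3(BJ)/def2-SVP to B3LYP/6-31G(d)//B3LYP-D3(BJ)/def2-SVP, in electronic energy in the gas phase, lowers the barrier, counted from the reactant at its lowest located minimum, by 1.2 kcal/mol.

And the two remaining levels? For one of them, going from B3LYP-D3(BJ)/def2-SVP to M06-2X/6-311+G(d,p)//B3LYP-D3(BJ)/def2-SVP, in electronic energy in the gas phase, raises the barrier, counted from the reactant at its lowest located minimum, by 3.1 kcal/mol. For the other, going from B3LYP-D3(BJ)/def2-SVP to ωB97X-D/def2-SVP//B3LYP-D3(BJ)/def2-SVP, in electronic energy in the gas phase, raises the barrier, counted from the reactant at its lowest located minimum, by 7.0 kcal/mol.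

How high, then, is the barrier itself at each level? The answer of the calculations is that, keeping the structures of the saddle point and of the minima on both sides as B3LYP-D3(BJ)/def2-SVP gave them, the barrier in electronic energy above the reactant at its lowest located minimum in the gas phase is 35.7 kcal/mol at B3LYP-D3(BJ)/def2-SVP, 34.5 kcal/mol at B3LYP/6-31G(d), 37.7 kcal/mol at B3LYP/def2-SVP, 32.6 kcal/mol at B3LYP-D3(BJ)/6-31G(d), 38.8 kcal/mol at M06-2X/6-311+G(d,p) and 42.7 kcal/mol at ωB97X-D/def2-SVP.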